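In the azide `Clc1ccccc1[N:1]=[N+:8]=[N-:7]` the ortho-chlorophenyl group sits on N1, N8 is the central nitrogen of the chain, and N7 is the terminal nitrogen, bearing no group. In the alkene `N#C[C:4](C#N)=[CH2:2]` both cyano groups sit on C4, and C2 is a methylene end carrying only hydrogens. Each molecule has two unlike ends, and two pairings can be drawn.

One pairing is `Clc1ccccc1[N:1]=[N+:8]=[N-:7].N#C[C:4](C#N)=[CH2:2]>>N#C[C:4]1(C#N)[N:1](c2ccccc2Cl)[N:8]=[N:7][CH2:2]1`, the path named substituted carbon at substituted nitrogen: N1-C4 forms, N7-C2 forms, and the aryl-bearing nitrogen comes to stand next to the carbon with the two cyano groups in `N#CC1(C#N)CN=NN1c1ccccc1Cl`. The other is `Clc1ccccc1[N:1]=[N+:8]=[N-:7].N#C[C:4](C#N)=[CH2:2]>>N#C[C:4]1(C#N)[N:7]=[N:8][N:1](c2ccccc2Cl)[CH2:2]1`, the path named substituted carbon at terminal nitrogen: N1-C2 forms, N7-C4 forms, and the product is `N#C[C:4]1(C#N)[CH2:2][N:1](c2ccccc2Cl)[N:8]=[N:7]1`, in which the aryl-bearing nitrogen is bonded to the methylene carbon. Both products hold a five-membered ring of C2, C4, N1, N8 and N7, and in both C2-C4 and N1-N8 drop to single bonds.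

From these structures the forecaster reasoned that the azide would act as the electron-rich partner. It reasoned that N1 would be its most nucleophilic end. The forecaster thought that the two cyano groups would concentrate the electron-accepting character of the alkene at C2. The forecaster expected that the main orbital pairing would join N1 to C2. It argued that an ortho-chlorophenyl ring on N1 and two cyano groups on C4 would get in each other's way on adjacent ring atoms. The forecaster expected that the path forming N1-C2 and N7-C4 would have the lower barrier. The forecaster judged that the strong polarisation of the alkene would open a clear gap between the two barriers.

The setting, unless another is named: electronic energy, ωB97M-V/def2-TZVP//B3LYP-D3(BJ)/def2-SVP, the gas phase, with a barrier measured from the separated molecules. The blind forecast that the substituted carbon at terminal nitrogen path would have the lower barrier holds: the barrier in electronic energy above the separated molecules at ωB97M-V/def2-TZVP//B3LYP-D3(BJ)/def2-SVP in the gas phase on the substituted carbon at substituted nitrogen path, 15.0 kcal/mol, is higher than that on the substituted carbon at terminal nitrogen path, 11.9 kcal/mol. On the size of the separation, the blind forecast of 5.0 kcal/mol for the gap by which the substituted carbon at terminal nitrogen path would lie below the other, both barriers taken in electronic energy above the separated molecules at ωB97M-V/def2-TZVP//B3LYP-D3(BJ)/def2-SVP in the gas phase, came out 1.9 kcal/mol too large, which counts as a hit.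

Set side by side, the barrier in electronic energy above the separated molecules at ωB97M-V/def2-TZVP//B3LYP-D3(BJ)/def2-SVP in the gas phase of the substituted carbon at substituted nitrogen path lies 3.1 kcal/mol above that of the substituted carbon at terminal nitrogen path. The levels tried divide on these two barriers. At ωB97M-V/def2-TZVP, the substituted carbon at terminal nitrogen path is favoured over the substituted carbon at substituted nitrogen path, of the paths computed. The barrier in electronic energy above the separated molecules at B3LYP-D3(BJ)/def2-SVP in the gas phase on the substituted carbon at terminal nitrogen path, 8.6 kcal/mol, and that on the substituted carbon at substituted nitrogen path, 8.3 kcal/mol, are about the same. For the two ring products, the reaction energy in electronic energy between the separate, relaxed molecules of the two sides at ωB97M-V/def2-TZVP//B3LYP-D3(BJ)/def2-SVP in the gas phase on the substituted carbon at terminal nitrogen path, -22.6 kcal/mol, and that on the substituted carbon at substituted nitrogen path, -22.0 kcal/mol, are about the same.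

The next question is what distinguishes the two transition states. On the substituted carbon at substituted nitrogen path the reacting atoms form a ring of five atoms at the transition state. The charges are IAO charges and the bond orders are of Wiberg's kind, in the IAO basis, at B3LYP-D3(BJ)/def2-SVP. The transition state is early in both paths.

Take the new bonds of the substituted carbon at terminal nitrogen path. Here N1-C2 has made 49% of its change in bond order at the transition state of the substituted carbon at terminal nitrogen path, while N7-C4 has made 26% of its change in bond order. Put as a sequence, at the transition state of the substituted carbon at terminal nitrogen path, N7-C4 is less advanced than N1-C2.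

The rival path gives its own pair of figures. There N7-C2 has made 52% of its change in bond order at the transition state of the substituted carbon at substituted nitrogen path, while N1-C4 has made 23% of its change in bond order. In the same terms, at the transition state of the substituted carbon at substituted nitrogen path, N7-C2 is further along than N1-C4.

Charges on the reacting atoms come next. At the carbons, the calculation has C2 with a charge of -0.18 e at the transition state of the substituted carbon at terminal nitrogen path beside C4 with a charge of -0.13 e. The rival transition state has C2 with a charge of -0.21 e at the transition state of the substituted carbon at substituted nitrogen path beside C4 with a charge of -0.09 e.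

Turning to the nitrogens, the charge on N1 at the transition state of the substituted carbon at terminal nitrogen path, -0.15 e, and that at the transition state of the substituted carbon at substituted nitrogen path, -0.15 e, are about the same. At the terminal nitrogen, the charge on N7 at the transition state of the substituted carbon at terminal nitrogen path, -0.08 e, is more positive than that at the transition state of the substituted carbon at substituted nitrogen path, -0.13 e.

Does the charge on N7 at the transition state go along with the barrier here?

In this pair the lower barrier in electronic energy above the separated molecules at ωB97M-V/def2-TZVP//B3LYP-D3(BJ)/def2-SVP in the gas phase goes with the less negative charge on N7 at the transition state.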